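`Br[c:1]1o[cH:4][cH:2][cH:5]1.N#C/[CH:9]=[CH:8]/Cl`

One position varies here: the group on C1. I try four groups there: bromo, methoxy, ethyl and chloro. That gives four dienes, `Brc1ccco1`, `COc1ccco1`, `CCc1ccco1` and `Clc1ccco1`. Each one meets the same partner, `N#C/C=C/Cl`. I write out the bromo case in full: `Br[c:1]1o[cH:4][cH:2][cH:5]1.N#C/[CH:9]=[CH:8]/Cl>>N#C[C@H:9]1[C@H:4]2O[C@:1](Br)([CH:5]=[CH:2]2)[C@@H:8]1Cl`.

I read the diene. C1 and C4 both stand next to the ring oxygen. C5 and C2 lie between them: C1 is bonded to C5, C5 to C2, and C2 to C4. The ring has five atoms. The partner has one double bond, between C8 and C9. C8 carries the chlorine. C9 carries the cyano group.

What must happen? Two bonds form: C1-C8 and C4-C9. C1-C5 drops to a single bond. C2-C4 drops to a single bond. C8-C9 drops to a single bond. C5-C2 rises to a double bond. I count the reacting atoms: C1, C5, C2, C4, C9 and C8. They form a ring of six atoms at the transition state in each member. In the product the ring oxygen bridges C1 and C4.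

Where does the change sit? Directly on a reacting atom. The varied group hangs on C1, the carbon that bonds to C8. C4 carries a hydrogen in all four dienes. In each product the varied group and the chlorine on C8 stand on neighbouring carbons. The chloro member carries a second chlorine, on C1.

I sort the groups by the atom that touches C1. Bromo and chloro are one pair: a single atom on C1, with nothing beyond it. Methoxy puts an oxygen on C1, and that oxygen carries a methyl group. Ethyl puts a carbon on C1, and a second carbon hangs from that one.

I keep the questions open. How high is each barrier? Which quantity changes from member to member along with it? I take one quantity at a time.

Energies now. What follows is electronic energy at ωB97M-V/def2-TZVP on geometries from B3LYP-D3(BJ)/def2-SVP in the gas phase wherever nothing else is named, with each barrier counted from the separated molecules.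

I start with the bromo and methoxy members. In the calculation, the barrier in electronic energy above the separated molecules at ωB97M-V/def2-TZVP//B3LYP-D3(BJ)/def2-SVP in the gas phase for the bromo member, 20.1 kcal/mol, and that for the methoxy member, 19.1 kcal/mol, are about the same. The chloro and ethyl members come next: the barrier in electronic energy above the separated molecules at ωB97M-V/def2-TZVP//B3LYP-D3(BJ)/def2-SVP in the gas phase for the chloro member, 20.1 kcal/mol, is higher than that for the ethyl member, 18.5 kcal/mol. Across the four members the calculation finds a range of 1.6 kcal/mol between the lowest and the highest value of the barrier in electronic energy above the separated molecules at ωB97M-V/def2-TZVP//B3LYP-D3(BJ)/def2-SVP in the gas phase in the series.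

Does the reaction energy change along with the barrier? I compare each product with its separate reactants. In rising order of the reaction energy in electronic energy between the separate, relaxed molecules of the two sides at ωB97M-V/def2-TZVP//B3LYP-D3(BJ)/def2-SVP in the gas phase: the methoxy member, -17.7 kcal/mol; the chloro member, -16.1 kcal/mol, and the ethyl member, -16.1 kcal/mol, and the bromo member, -16.0 kcal/mol, about the same.

Now a length at the saddle point. How long is C1-C8, the new bond at the carbon that carries the group? In rising order of the length of C1-C8 at the transition state: the ethyl member, 1.99 Å, and the bromo member, 2.02 Å, and the chloro member, 2.02 Å, about the same; the methoxy member, 2.09 Å.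

What about C4-C9, the new bond at the far end of the diene? The optimised structures have a C4-C9 distance of 2.27 Å at the transition state of the ethyl member and a C4-C9 distance of 2.18 Å at the transition state of the methoxy member. The two remaining members show a C4-C9 distance of 2.24 Å at the transition state of the bromo member and a C4-C9 distance of 2.24 Å at the transition state of the chloro member.

I move from distances to bond orders and charges. Bond orders are Wiberg bond orders in the IAO basis and charges are IAO charges, at B3LYP-D3(BJ)/def2-SVP.

Where does each saddle point stand between the two sides? The transition state is central in all four members.

How far has each new bond come, member by member? I begin with the methoxy member, the one with oxygen on C1. C1-C8 has covered 47% of the way to its product bond order at the transition state of the methoxy member, and C4-C9 has covered 43% of the way to its product bond order.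

Now the ethyl member. C1-C8 has covered 54% of the way to its product bond order at the transition state of the ethyl member, and C4-C9 has covered 38% of the way to its product bond order.

The bromo member is next. C1-C8 has covered 51% of the way to its product bond order at the transition state of the bromo member, and C4-C9 has covered 39% of the way to its product bond order.

That leaves the chloro member. C1-C8 has covered 51% of the way to its product bond order at the transition state of the chloro member, and C4-C9 has covered 39% of the way to its product bond order.

One quantity remains: the charge on the two carbons that join. What charge does C1 bear, the atom that holds the varied group? In rising order of the charge on C1 at the transition state: the bromo member, 0.11 e; the chloro member, 0.16 e; the ethyl member, 0.21 e; the methoxy member, 0.38 e.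

And C8, the carbon it bonds to? In rising order of the charge on C8 at the transition state: the methoxy member, -0.17 e; the bromo member, -0.13 e, and the chloro member, -0.13 e, and the ethyl member, -0.13 e, about the same.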